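Four bonds are at issue in `FC(F)(F)c1ccc([C:5](=[O:8])[N-:7][N+:9]#[C:3]c2ccccc2)cc1>>FC(F)(F)c1ccc(-[c:5]2[o:8][c:3](-c3ccccc3)[n:9][n:7]2)cc1`: C3-O8, N7-C5, C3-N9 and C5-O8. The step drawn here, read from left to right, is a ring closure of an N-acyl nitrile imine to a 1,3,4-oxadiazole. The reactant is an open chain whose backbone runs through five atoms in the sequence O8, C5, N7, N9, C3. C5 is the acyl carbon: it bears O8 by a double bond, N7 by a single bond, and a benzene ring that carries a trifluoromethyl group para to C5. N7 has a formal negative charge and is singly bonded to N9, which has a formal positive charge. N9 is joined by a triple bond to C3, and C3 bears an unsubstituted phenyl group. None of the five backbone atoms bears hydrogen. Reactant and product are isomers: no atom enters or leaves, and the two ends of the backbone, O8 and C3, become bonded to each other. C3-O8 is the one new bond. The other three changes are read with the product written in localized bonds. C3-N9 drops from a triple to a double bond. C5-O8 drops to a single bond. N7-C5 rises to a double bond. The product is a neutral five-membered ring in which O8 bridges C3 and C5; C3 bears the phenyl group, and C5 bears the benzene ring with its trifluoromethyl group. The geometries come from B3LYP-D3(BJ)/def2-SVP; the barriers, electronic energies in the gas phase, count from the reactant at its lowest located minimum. The barrier of this step: 7.9 kcal/mol at B3LYP/def2-SVP; 6.7 kcal/mol at B3LYP-D3(BJ)/def2-SVP; the move, -1.2 kcal/mol. Among the 44 steps of its class computed alike the median move is -1.2 kcal/mol; between -1.3 kcal/mol and -0.9 kcal/mol lie eight of ten: this step lies inside that span. What to allow for on a next step of this class computed alike: 0.3 kcal/mol around the barrier at B3LYP/def2-SVP with the class's median added, as in eight of ten or more of these steps. For this step the sum is 6.7 kcal/mol and the barrier at B3LYP-D3(BJ)/def2-SVP 6.7 kcal/mol: 0.0 kcal/mol apart, within the allowance.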